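Which bonds have to be made and broken in `C[C:1](CO)=[CH2:4].N#Cc1cccc([C:5](=[O:7])[O:9][OH:3])c1>>C[C@@:1]1(CO)[CH2:4][O:3]1.N#Cc1cccc([C:5]([OH:7])=[O:9])c1`? Read off the two sides, C4-O3 and C1-O3 form, H3-O7 forms, and O3-H3 and O3-O9 break. O3 ends up bonded to both C1 and C4 in `C[C@@:1]1(CO)[CH2:4][O:3]1`, and H3 ends up on O7 in `N#Cc1cccc([C:5](=[O:9])[OH:7])c1`. In the same step C4-C1 drops to a single bond, C5-O7 drops to a single bond, and O9-C5 rises to a double bond. As drawn, from left to right, this step is an epoxidation of an alkene by a peracid (the Prilezhaev reaction).

Before any barrier can be quoted, one thing has to be known: at which level were the structures found? The saddle point and the minima on both sides were optimised at B3LYP-D3(BJ)/def2-SVP. Every other level here is a single point on those structures. What has to be asked of each of these levels is plain: in which direction does the barrier shift from the geometry's own level, and by how much? And what does each barrier then come to?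

One convention comes ahead of all figures: unless the sentence names something else, read every energy as electronic energy at B3LYP-D3(BJ)/def2-SVP in the gas phase and every barrier as measured from the separated molecules.

Begin with the level that keeps the functional and the basis set of the geometry's own level and carries no correction term in its name. Set against B3LYP-D3(BJ)/def2-SVP, B3LYP/def2-SVP//B3LYP-D3(BJ)/def2-SVP raises the barrier, counted from the separated molecules, by 4.8 kcal/mol; both barriers are in electronic energy in the gas phase. Now take a level that differs in functional and in basis set alike. Set against B3LYP-D3(BJ)/def2-SVP, PBE0-D3(BJ)/def2-TZVP//B3LYP-D3(BJ)/def2-SVP raises the barrier, counted from the separated molecules, by 6.3 kcal/mol; both barriers are in electronic energy in the gas phase. The remaining level has yet another functional and yet another basis set. Set against B3LYP-D3(BJ)/def2-SVP, ωB97X-D/6-311+G(d,p)//B3LYP-D3(BJ)/def2-SVP raises the barrier, counted from the separated molecules, by 9.3 kcal/mol; both barriers are in electronic energy in the gas phase.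

Those are shifts, and a sceptic also wants the barriers themselves. How high is each one? The optimisation's own level yields a barrier that comes to 4.7 kcal/mol above the separated molecules, in electronic energy at B3LYP-D3(BJ)/def2-SVP in the gas phase. Next in the same order stands a barrier that comes to 9.5 kcal/mol above the separated molecules, in electronic energy at B3LYP/def2-SVP//B3LYP-D3(BJ)/def2-SVP in the gas phase. Then comes a barrier that comes to 11.0 kcal/mol above the separated molecules, in electronic energy at PBE0-D3(BJ)/def2-TZVP//B3LYP-D3(BJ)/def2-SVP in the gas phase. The fourth figure is a barrier that comes to 14.0 kcal/mol above the separated molecules, in electronic energy at ωB97X-D/6-311+G(d,p)//B3LYP-D3(BJ)/def2-SVP in the gas phase.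

One question remains open: what lies between the two sides of the equation as drawn? The calculation starts from a reaction energy of -53.8 kcal/mol between the separate, relaxed molecules of the two sides, in electronic energy at B3LYP-D3(BJ)/def2-SVP in the gas phase. Next stands a reaction energy of -53.7 kcal/mol between the separate, relaxed molecules of the two sides, in electronic energy at B3LYP/def2-SVP//B3LYP-D3(BJ)/def2-SVP in the gas phase. Then comes a reaction energy of -55.3 kcal/mol between the separate, relaxed molecules of the two sides, in electronic energy at PBE0-D3(BJ)/def2-TZVP//B3LYP-D3(BJ)/def2-SVP in the gas phase. The fourth figure is a reaction energy of -57.0 kcal/mol between the separate, relaxed molecules of the two sides, in electronic energy at ωB97X-D/6-311+G(d,p)//B3LYP-D3(BJ)/def2-SVP in the gas phase.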